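For the step `[CH:2](=[CH2:7])COc1[c:8]cc(nc1C(Nc1nc(ccc1)C)=O)C>>c1(NC(c2c3OC[C@@H:2]([CH2:7])[c:8]3cc(n2)C)=O)nc(ccc1)C`, how long is the forming bond at the saddle point, and how high is the barrier?

In the reactant, C8 is the radical carbon of the pyridine ring. The ring carbon next to C8 carries the oxygen of the allyl ether, and the next ring carbon carries the amide group. C2 is the internal carbon of the allyl double bond, and C7 is its terminal carbon. The drawing shows a closure of a five-membered ring by an aryl radical on an allyl group. C2-C8 forms, and C7-C2 falls to a single bond, which leaves a methylene radical on C2 in the product.

The forecaster reasoned that the orbital holding the spin would have high s character and would form a strong new bond. It judged that the short tether of oxygen and one methylene would cost little to close. It thought that freezing the rotations about the allyl ether bonds would add a free-energy cost to a low electronic barrier. The forecaster expected an early transition state, with the forming bond well beyond a normal single bond. It reasoned that the five-membered closure would pull this distance slightly shorter than an intermolecular case would have it.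

The transition state shows C2-C8 at 2.31 Å at the saddle point and a C7-C2 distance of 1.34 Å in the transition structure. The guess of 2.30 Å for C2-C8 ended up 0.01 Å too short. The allyl double bond compares with a C7-C2 separation of 1.32 Å in the path's first minimum. The new ring bond and C7-C2 appear as a C2-C8 distance of 1.52 Å at the end of the path and a C7-C2 distance of 1.48 Å at the path's product end.

For the energies, gas-phase free energy (1 atm, 298 K, low modes treated after Grimme) is meant, counted from the starting minimum. The origin of the energies and geometries is a neural network potential named OrbMol v2. This step has a 3.0 kcal/mol barrier. The blind guess of 6.0 kcal/mol for the barrier turned out 3.0 kcal/mol too high. The step comes with a reaction energy that comes to -33.3 kcal/mol between the minima at either end. The barrier is that of a single initial conformer. The potential approximates ωB97M-V in def2-TZVPD.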